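How high a barrier separates this aryl radical from its ring-closed product?

The step as drawn is `Nc1n(-c2c([c:7]c(C)c(C)c2)OC[CH:9]=[CH2:5])c2c(cccc2)n1>>C1Oc2[c:7](c(c(cc2-n2c(nc3c2cccc3)N)C)C)[CH2:5][CH:9]1`.

This is a six-membered ring closure by an aryl radical onto an allyl group.

Which bonds have to change? C7 is the ring carbon with the open valence, and C5 is the terminal methylene carbon of the allyl group. Between these two atoms, C5-C7 forms. C5-C9 becomes single, and in the product as drawn C9 carries the open valence.

Which groups stand beside the reacting atoms? One neighbour of C7 bears the allyl ether oxygen and the other bears a methyl group. The aminobenzimidazole group sits on the aryl carbon next to the oxygen-bearing one. C9 is linked through a methylene group to that oxygen.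

How far apart are C5 and C7 in the transition structure, and how far has the double bond stretched there? The transition state shows C5-C7 of length 2.31 Å at the transition state, with C5-C9 of length 1.35 Å at the saddle.

What do the two sides of the step look like beside that? The reactant has C5-C9 at 1.32 Å at the reactant end of the path. The product has C5-C7 at 1.51 Å at the path's end and C5-C9 measuring 1.48 Å at the path's end.

Now the energy question from the opening. For all that comes next, barriers count from the minimum on the reactant side, as gas-phase electronic energy. Structures and energies stem from the neural network potential OrbMol v2.

The calculation gives the ring closure a 9.1 kcal/mol barrier. The path was followed from a single initial conformer.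

And where does the step finish? The closure comes with a reaction energy of -36.1 kcal/mol from one end of the path to the other. The potential was fitted to ωB97M-V with def2-TZVPD.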